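A: Here is the step, `Fc1ccc([N:1]=[N+:3]=[N-:4])cc1.COC[CH:6]=[CH2:5]>>COC[C@H:6]1[N:4]=[N:3][N:1](c2ccc(F)cc2)[CH2:5]1`: which bonds have to be made and broken, and between which atoms?

B: N1-C5 and N4-C6 are the two bonds to make, and no bond breaks. The step drawn here, read from left to right, is a 1,3-dipolar cycloaddition of an azide to an alkene. Take the two molecules in turn. The azide is a chain of three nitrogens, N1, N3 and N4, with N1 attached to a phenyl ring that carries fluorine para to it. As drawn, N1 is double-bonded to N3 and N3 to N4; N3 bears the formal plus charge and N4 the formal minus charge. The alkene has C5 as its methylene end, with two hydrogens, while C6 carries one hydrogen and a methoxymethyl group. N1, the nitrogen bearing the aryl group, bonds to the methylene end C5. N4, the end nitrogen with no substituent, bonds to C6, the carbon with the methoxymethyl group. In the drawing, N1-N3 drops to a single bond, and C5-C6 drops to a single bond. The product carries no formal charge. Its ring runs N1, N3, N4, C6, C5 and back to N1, and N1 now holds three single bonds: to the aryl carbon, to N3 and to C5. C6 holds hydrogen, the methoxymethyl group, N4 and C5, and the product is drawn with a defined configuration there. Each barrier stands above the separated molecules; every structure stays as optimised in the gas phase; a solvent model changes the energy alone; one level serves throughout, B3LYP-D3(BJ)/def2-SVP, and the energies are electronic. From the gas phase to a conductor-like polarizable continuum model of toluene this step's barrier goes from 11.8 kcal/mol to 12.9 kcal/mol: a change of +1.1 kcal/mol. With 759 steps of this class counted, the barrier shifts by a median of +0.9 kcal/mol, in eight of ten steps by +0.4 kcal/mol to +1.6 kcal/mol; this step belongs to those counted and lies within that span. If a further step of this class is in question, the barrier in the conductor-like model of toluene is estimated as the one in the gas phase plus 0.9 kcal/mol; the margin that goes with the estimate is 0.7 kcal/mol (so far does the span reach from its median); the margin takes up the spread of the shift: how near a continuum model comes to a real solvent is another matter; the margin of this class is larger than half of its median shift (0.7 kcal/mol against 0.9 kcal/mol): in eight of ten counted steps the barrier shifts the same way, by +0.4 kcal/mol at one end and +1.6 kcal/mol at the other. On the present step 11.8 kcal/mol plus 0.9 kcal/mol comes out at 12.7 kcal/mol; the barrier computed in the conductor-like model of toluene is 12.9 kcal/mol, and that leaves 0.2 kcal/mol, inside the margin; the barrier in the gas phase, left as it is, lies 1.1 kcal/mol from the value computed in the conductor-like model of toluene.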